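Which bonds have to be made and which broken in the step `C/[N+:7]([CH2-:3])=[CH:9]\C#N.CC(C)(C)[CH:2]=[CH2:8]>>CC(C)(C)[C@@H:2]1[CH2:3][N:7](C)[C@H:9](C#N)[CH2:8]1`?

As drawn, from left to right, this step is a 1,3-dipolar cycloaddition of an azomethine ylide to an alkene.

Two bonds form: C9-C8 and C3-C2. No pair of atoms bonded on the left stands apart on the right, so nothing is broken outright. C8-C2 drops to a single bond.

The ylide is a chain of three heavy atoms, C3, N7 and C9. C3 is a methylene end with the formal negative charge. N7 carries the formal positive charge and a methyl group, and is drawn double-bonded to C9. C9 bears one hydrogen and the cyano group. The other partner is a terminal alkene: C8 is its methylene end, and C2 bears one hydrogen and a tert-butyl group.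

The product is a pyrrolidine, a saturated five-membered ring holding one nitrogen, and it carries no formal charge. The nitrogen-carbon link at the cyano-bearing end is drawn single there. C8 stands between C2 and C9, and C3 stands between C2 and N7. The two substituted ring carbons, C2 and C9, are stereocentres, each with its configuration given in the drawing.

The two levels differ in how the energy is computed, not in the structures: the geometries are those of B3LYP-D3(BJ)/def2-SVP; electronic energies in the gas phase are used throughout; by reaction energy is meant the difference between the separate, relaxed molecules of the two sides.

The reaction energy of this step is -57.8 kcal/mol at B3LYP-D3(BJ)/def2-SVP, -51.3 kcal/mol at B3LYP-D3(BJ)/def2-TZVP; the shift is +6.5 kcal/mol.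

Within the class, over 449 counted steps, shifts run from +5.9 kcal/mol to +8.0 kcal/mol in eight cases of ten, with a median of +6.7 kcal/mol; this step is among those counted and lies inside that span.

For a further step in this class, its reaction energy at B3LYP-D3(BJ)/def2-SVP plus 6.7 kcal/mol stands for the one at B3LYP-D3(BJ)/def2-TZVP, give or take 1.3 kcal/mol (how far that span reaches from its median); the margin tells how well the one level can stand in for the other in this class, not how accurate either is.

Applied to this step, the rule turns -57.8 kcal/mol into -51.1 kcal/mol (plus 6.7 kcal/mol), against -51.3 kcal/mol at B3LYP-D3(BJ)/def2-TZVP; the two values lie 0.2 kcal/mol apart, inside the margin. This step's reaction energy is better taken from ωB97M-V/def2-TZVP, which on the same geometries gives -65.5 kcal/mol.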